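The reaction as drawn is `Clc1cccc([C:3]([CH:8]=[C:5]=[O:10])=[O:1])c1.CO[C:7]#[CH:9]>>CO[c:7]1[o:1][c:3](-c2cccc(Cl)c2)[cH:8][c:5](=[O:10])[cH:9]1`. As drawn, from left to right, this step is a [4+2] cycloaddition of an alpha-oxoketene with an alkyne to a 4H-pyran-4-one. In the alpha-oxoketene `[O:10]=[C:5]=[CH:8][C:3](=[O:1])c1cccc(Cl)c1`, the carbonyl carbon C3 is double-bonded to O1 and carries a phenyl ring with a chlorine atom meta to the point of attachment. C3 is also bonded to C8, which bears one hydrogen and is double-bonded to C5. C5 bears no hydrogen; its second double bond goes to O10. The four atoms O1, C3, C8 and C5 make up a chain whose two ends, O1 and C5, are the reacting atoms of this partner. In the alkyne `[CH:9]#[C:7]OC`, a triple bond joins C7 and C9; C7 bears a methoxy group through its oxygen, and C9 bears one hydrogen. Two bonds form: O1-C7 joins the carbonyl oxygen to the carbon with the methoxy group, and C5-C9 joins the other end of the chain to the carbon with the hydrogen. Within the chain, O1-C3 drops to a single bond, C3-C8 rises to a double bond, and C8-C5 drops to a single bond. The triple bond C7-C9 becomes a double bond. The ring of the product has six members, in the order O1, C3, C8, C5, C9, C7, with O10 outside the ring on C5. No structure was relaxed in a solvent model: each such model acts on the gas-phase geometries as they are; one level serves throughout, B3LYP-D3(BJ)/def2-SVP, and the energies are electronic; barriers are heights above the separated molecules. The barrier of this step is 2.7 kcal/mol in the gas phase, 5.6 kcal/mol in a conductor-like polarizable continuum model of acetonitrile: a change of +2.9 kcal/mol. In the class as counted, 277 steps, this change of medium moves the barrier by +2.6 kcal/mol in the median; +1.4 kcal/mol to +3.3 kcal/mol covers eight of ten steps; this step, itself counted, lies within that span. Turning to a further step of this class, to get the barrier in the conductor-like model of acetonitrile, add 2.6 kcal/mol to the one in the gas phase; the margin on that is 1.2 kcal/mol (so far does the span reach from its median); the margin takes up the spread of the shift: how near a continuum model comes to a real solvent is another matter. On the present step 2.7 kcal/mol plus 2.6 kcal/mol comes out at 5.3 kcal/mol, beside 5.6 kcal/mol computed in the conductor-like model of acetonitrile, and that leaves 0.3 kcal/mol, inside the margin; the barrier in the gas phase, left as it is, lies 2.9 kcal/mol from the value computed in the conductor-like model of acetonitrile.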